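Student: How much does the barrier of this hydrogen shift depend on the level of theory?

Tutor: Two bonds are at stake in `C[N+:8](=[CH2:1])[CH-:5]/[CH:2]=[CH:3]\[CH3:6]>>C[N:8]([CH3:1])/[CH:5]=[CH:2]\[CH:3]=[CH2:6]`: H6-C1 forms and H6-C6 breaks. The step drawn here, read from left to right, is a [1,6] shift of hydrogen from a methyl group, cis to the dipole on the far carbon of the vinyl group, to the methylene end of a vinyl azomethine ylide, giving an N-methyl-1-aminodiene.

Read the reactant from one end to the other. C6 is the methyl carbon that carries H6, and it is joined to C3. C3 is double-bonded to C2, and C2 is joined to C5. C5 carries the formal negative charge and is joined to N8, which carries the formal positive charge and a methyl group. N8 is double-bonded to C1, the methylene end. So H6 leaves one end of this chain and arrives at the other, and the bonds in between rearrange as drawn. N8-C1 drops to a single bond, C2-C5 rises to a double bond, C3-C2 drops to a single bond, and C6-C3 rises to a double bond. The product has lost both formal charges, and its nitrogen carries two methyl groups, one of them built from C1.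

The saddle point and the minima on both sides were optimised at B3LYP-D3(BJ)/def2-SVP, and every other level here is a single point on those structures. That leaves two things to ask. How high is the barrier at the level of the geometry? And what does each of the other levels do to that number?

What follows is electronic energy at B3LYP-D3(BJ)/def2-SVP in the gas phase, with each barrier counted from the reactant at its lowest located minimum, wherever nothing else is named.

Begin with the shifts, going through the levels one at a time. Set against B3LYP-D3(BJ)/def2-SVP, B3LYP/def2-SVP//B3LYP-D3(BJ)/def2-SVP raises the barrier, counted from the reactant at its lowest located minimum, by 2.0 kcal/mol; both barriers are in electronic energy in the gas phase. Now keep the basis set and go to another functional: set against B3LYP-D3(BJ)/def2-SVP, ωB97X-D/def2-SVP//B3LYP-D3(BJ)/def2-SVP moves the barrier, counted from the reactant at its lowest located minimum, by 0.6 kcal/mol: the two values count as about the same; both barriers are in electronic energy in the gas phase. With a new basis set as well, set against B3LYP-D3(BJ)/def2-SVP, M06-2X/def2-TZVP//B3LYP-D3(BJ)/def2-SVP raises the barrier, counted from the reactant at its lowest located minimum, by 2.8 kcal/mol; both barriers are in electronic energy in the gas phase. The remaining level brings us to the end of the series: set against B3LYP-D3(BJ)/def2-SVP, ωB97M-V/def2-TZVP//B3LYP-D3(BJ)/def2-SVP raises the barrier, counted from the reactant at its lowest located minimum, by 2.2 kcal/mol; both barriers are in electronic energy in the gas phase.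

Now the barriers themselves, in the same order, for H6 on its way from C6 to C1. The reference is a 6.3 kcal/mol barrier above the reactant at its lowest located minimum, in electronic energy at B3LYP-D3(BJ)/def2-SVP in the gas phase. Next comes an 8.3 kcal/mol barrier above the reactant at its lowest located minimum, in electronic energy at B3LYP/def2-SVP//B3LYP-D3(BJ)/def2-SVP in the gas phase. The calculation then has a 5.7 kcal/mol barrier above the reactant at its lowest located minimum, in electronic energy at ωB97X-D/def2-SVP//B3LYP-D3(BJ)/def2-SVP in the gas phase. The fourth value is a 9.1 kcal/mol barrier above the reactant at its lowest located minimum, in electronic energy at M06-2X/def2-TZVP//B3LYP-D3(BJ)/def2-SVP in the gas phase. The series closes with an 8.5 kcal/mol barrier above the reactant at its lowest located minimum, in electronic energy at ωB97M-V/def2-TZVP//B3LYP-D3(BJ)/def2-SVP in the gas phase.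

How much energy separates `C=[N+](C)[CH-]/C=C\C` from `C=C/C=C\N(C)C`? The answer starts with a reaction energy of -22.1 kcal/mol between the reactant and the product, each at its lowest located minimum, in electronic energy at B3LYP-D3(BJ)/def2-SVP in the gas phase. Next comes a reaction energy of -21.8 kcal/mol between the reactant and the product, each at its lowest located minimum, in electronic energy at B3LYP/def2-SVP//B3LYP-D3(BJ)/def2-SVP in the gas phase. Then there is a reaction energy of -25.3 kcal/mol between the reactant and the product, each at its lowest located minimum, in electronic energy at ωB97X-D/def2-SVP//B3LYP-D3(BJ)/def2-SVP in the gas phase. The fourth value is a reaction energy of -23.8 kcal/mol between the reactant and the product, each at its lowest located minimum, in electronic energy at M06-2X/def2-TZVP//B3LYP-D3(BJ)/def2-SVP in the gas phase. The series closes with a reaction energy of -25.3 kcal/mol between the reactant and the product, each at its lowest located minimum, in electronic energy at ωB97M-V/def2-TZVP//B3LYP-D3(BJ)/def2-SVP in the gas phase.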